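How high is the climb when the methylene end of this chain reaches over to the carbon at its other end, and where does the step finish? Start from the step as drawn: `C[Si](C)(C)O[C:1](=[CH2:7])[N-:3][N+:4]#[C:2]C>>C[Si](C)(C)O[C:1]1=[N:3][N:4]=[C:2](C)[CH2:7]1`. As drawn, from left to right, this step is a 1,5-electrocyclisation of an N-vinyl nitrile imine.

Walk along the chain with me. C7 is the methylene end of a double bond to C1. C1 bears the trimethylsilyloxy group and is joined to N3, which carries the formal negative charge. N3 is joined to N4, which carries the formal positive charge, and N4 is triple-bonded to C2, which bears a methyl group.

Which bond has to form? One: C2-C7, and it closes a five-membered ring of C1, N3, N4, C2 and C7. No bond breaks. What else must you redraw? N3-C1 rises to a double bond, C1-C7 drops to a single bond, and C2-N4 drops from a triple to a double bond. That leaves three questions for you: how close are the two carbons at the saddle point, how far has each bond come there, and does charge move at the two carbons?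

Take the saddle point, a structure with a single imaginary frequency of 422i cm-1. How close are C2 and C7? The calculation has C2-C7 at 2.47 Å at the transition state, against C2-C7 at 1.51 Å at the product end of the path. The bond orders are of Wiberg's kind, in the IAO basis and the charges are IAO charges, at B3LYP-D3(BJ)/def2-SVP. The new bond stands at a C2-C7 bond order of 0.30 at the transition state, and C2-C7 has made 24% of its change in bond order. And the bonds of the old chain? You find an N3-C1 bond order of 1.25, a C1-C7 bond order of 1.47 and a C2-N4 bond order of 2.09. Between the two nitrogens, the same structure has an N3-N4 bond order of 1.32.

Now the charges. On the methyl-bearing carbon you have a charge of 0.02 e on C2 at the reactant end of the path and a charge of 0.08 e on C2 at the transition state. The methylene carbon carries a charge of -0.44 e on C7 at the reactant end of the path and a charge of -0.43 e on C7 at the transition state.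

Where does this structure lie between reactant and product? The transition state is early, and the path runs in one stage.

Back to the opening question. Energies are given in electronic energy at ωB97M-V/def2-TZVP//B3LYP-D3(BJ)/def2-SVP in the gas phase, unless something else is named, and a barrier is counted from the minimum at the reactant end of the path. For this ring closure you have a barrier in electronic energy above the minimum at the reactant end of the path at ωB97M-V/def2-TZVP//B3LYP-D3(BJ)/def2-SVP in the gas phase that comes to 12.9 kcal/mol. What happens with acetonitrile as a continuum around the molecule? Going from the gas phase to the SMD (solvation model based on density) continuum model of acetonitrile at B3LYP-D3(BJ)/def2-SVP, in electronic energy, moves the barrier, counted from the reactant at its lowest located minimum, by 0.7 kcal/mol, which counts as about the same. And where does the step finish? At the five-membered ring, with a reaction energy of -54.1 kcal/mol in electronic energy between the minima at the two ends of the path at ωB97M-V/def2-TZVP//B3LYP-D3(BJ)/def2-SVP in the gas phase.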